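Start with the rings. A five-membered ring is fused to a six-membered ring that carries two methyl groups, a benzene ring with a methoxy group hangs from the five-membered ring by a single bond, and a second benzene ring waits at the end of a side chain. Here is the whole molecule: `c1(C)cc(C)n2nc(-c3ccc(OC)cc3)c([CH2:5][C:3]([N:4]([CH2:2]C)[CH2:7][c:1]3cccc[cH:8]3)=[O:6])c2n1` You asked what it takes to turn this amide, and the drawing tells you where to look. From the five-membered ring, the methylene C5 leads to the carbonyl carbon C3, which holds O6 and N4. N4 carries an ethyl group through C2 and a benzyl group through C7, and the benzyl ring begins at C1. The moving part is C3-N4. What happens here is a turn around the carbon-nitrogen bond of a tertiary amide. In the first minimum C7 stands on the side of O6, and in the second minimum C2 does. Behind the energies and geometries stands OrbMol v2 (a neural network potential).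

The forecaster worked blind, with the structures, the kind of step and a remark on the starting form, and no number. It reasoned that the lone pair on N4 delocalises into the carbonyl, giving C3-N4 partial double-bond character, and that turning the bond far enough had to break that overlap. At the saddle point it pictured N4 pyramidalising, the lone pair lying roughly in the carbonyl plane, and the bond stretching toward a single bond. It began from the barrier of a simple dialkyl amide in the gas phase, where nothing surrounds the polar planar form to stabilise it. It then trimmed that figure a little, reasoning that one of the ethyl and benzyl groups must sit beside C5 in the planar minimum and that the twisted saddle relieves part of this clash. For the two rotamers it noted that C2 and C7 are both methylenes with nearly the same local bulk, and it judged the gap small. The benzyl ring, nearer the heteroaromatic system in the end form, might gain dispersion contact yet lose freedom to relax, and it let these effects nearly cancel with a slight net gain, placing the end just below the start.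

Now the calculation. Gas-phase electronic energy is meant, counted from the starting minimum. The climb takes a barrier of 16.2 kcal/mol. The path was followed from a single initial conformer. On the barrier the forecaster offered 16.0 kcal/mol, which is 0.2 kcal/mol too low. The second minimum sits 1.9 kcal/mol above the first, which leaves a return barrier of 14.3 kcal/mol. For the end minus the start the guess was -0.3 kcal/mol, 2.2 kcal/mol too low. Only one of the two ways over the top was followed.

Now follow the geometry outward from the axis. At the transition state C3-N4 is 1.44 Å; it is 1.36 Å in the first minimum and 1.37 Å in the second minimum. On the axis at the transition state the forecaster said 1.45 Å, which is 0.01 Å too long. The angle sum at N4 moves from 360° through about 340° in the transition state to 360°. At the transition state C3-C5 reads 1.51 Å; it is 1.53 Å in the first minimum and 1.52 Å in the second minimum. Two torsions carry the turn itself. The torsion angle O6-C3-N4-C2 moves from about 175° in the first minimum to 48° at the saddle point and to about 0° in the second minimum. The dihedral angle O6-C3-N4-C7 passes from about -5° through -81° at the saddle point to about -170°. At the transition state both groups on N4 lean toward O6, one on each face of the carbonyl plane. Finally, watch the benzyl arm. N4-C7 turns as well on the way, and the group joined through C7-C1 turns as well. The torsion N4-C7-C1-C8 moves from about 90° in the first minimum to 140° at the saddle and to about 165° in the second minimum. One last word on where these values come from. OrbMol v2 mimics ωB97M-V in def2-TZVPD.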